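Which bonds change in the step `CC[C:4](CC#N)([CH2:8]C)[S@:5](C)=[O:2]>>CC/[C:4](CC#N)=[CH:8]/C.C[S:5][OH:2]`, and what barrier does the calculation give it? In the reactant `CC[C:4]([CH2:8]C)(CC#N)[S@:5](C)=[O:2]`, C4 carries two ethyl groups, a cyanomethyl group and the sulfur S5; C8 is the methylene carbon of one of those ethyl groups, and S5 also bears a methyl group and the oxygen O2. The step drawn here, read from left to right, is a sulfoxide syn elimination.

H8 sits on C8 and passes to O2: the H8-C8 bond breaks and the H8-O2 bond forms. The C4-S5 bond breaks in the same step. The C8-C4 bond rises to a double bond. The alkene `C/[CH:8]=[C:4](/CC)CC#N` has the other ethyl group and the cyanomethyl group on C4, and a methyl group and one hydrogen on C8; as drawn, that methyl group stands trans to the ethyl group across the double bond. The second product, `C[S:5][OH:2]`, is methanesulfenic acid, in which S5 is singly bonded to O2 and O2 carries the former H8. S5 is drawn as a stereocentre in the reactant and as none in the acid.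

A solvent model enters by single points alone, on the geometries optimised in the gas phase; each barrier stands above the reactant at its lowest located minimum; the barriers told here are electronic energies, all at B3LYP-D3(BJ)/def2-SVP. The barrier of this step is 23.3 kcal/mol in a conductor-like polarizable continuum model of acetonitrile, 22.7 kcal/mol in the SMD (solvation model based on density) continuum model of acetonitrile, and the shift is -0.6 kcal/mol. In the class as counted, 117 steps, this change of model moves the barrier by -0.7 kcal/mol in the median; -1.0 kcal/mol to -0.4 kcal/mol covers eight of ten steps; this step belongs to those counted and lies within that span. When a further step of the class is taken up, the barrier in the conductor-like model of acetonitrile less 0.7 kcal/mol serves as the estimate of the one in the SMD model of acetonitrile; the margin on that is 0.3 kcal/mol (so far does the span reach from its median); no error of a continuum model is in that margin, only the spread of the shift. Carried out on this step, the rule gives 23.3 kcal/mol less 0.7 kcal/mol, that is 22.6 kcal/mol; in the SMD model of acetonitrile the calculation finds 22.7 kcal/mol, a distance of 0.1 kcal/mol, inside the margin; without the 0.7 kcal/mol of the rule the gap is 0.6 kcal/mol. On the same geometries the more reliable ωB97M-V/def2-TZVP puts this step's gas-phase barrier 12.2 kcal/mol higher than B3LYP-D3(BJ)/def2-SVP does.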